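What can be read off the structures as drawn? The reactant `[N:7]#[C:5][C@H:8]1[C@H]2CCN21` carries a cyano group, C5 triply bonded to N7, on the ring carbon C8. C8 belongs to a three-membered ring that also holds the ring nitrogen, and this small ring shares an edge with a four-membered ring. C8 is bonded directly to that ring nitrogen. The product `[C-:5]#[N+:7][C@H:8]1[C@H]2CCN21` keeps the same bicycle, but the two-atom unit is now attached through N7, which is drawn with a positive formal charge, while C5 is terminal and drawn with a negative one.

Which bonds must change? C5-C8 breaks and N7-C8 forms, while the triple bond between C5 and N7 is drawn on both sides. No second molecule takes part. The three reacting atoms form a ring of three atoms at the transition state.

What would one expect from the structures alone? The forecaster reasoned that C8 would have to give up a strong bond on the way to the new one, and it reasoned that this should make the shift costly. The forecaster thought that the lone pair of the ring nitrogen could support a developing positive charge on C8, so that the barrier should be eased compared with a plain alkyl case. The forecaster expected a single passage through one transition state. The forecaster assumed that the product would lie above the reactant, and it reasoned that the transition state should therefore come late. The forecaster argued that C8 would have to swing off the carbon end of the unit, so that C5-C8 should weaken ahead of the growth of N7-C8.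

How are the quantities on the path defined? For the bonds, the bond orders are of Wiberg's kind, in the IAO basis. For the energies, barriers are counted from the minimum at the reactant end of the path; unless something else is named they are given in electronic energy, in the gas phase, at B3LYP-D3(BJ)/def2-SVP.

Where do the atoms stand near the middle of the passage, with C8 between the two ends of the cyano unit? There, 49% into the stretch of the path in which the bonds change, the electronic energy at B3LYP-D3(BJ)/def2-SVP in the gas phase stands at 61.3 kcal/mol above the minimum at the reactant end of the path; N7-C8 is 1.73 Å long (bond order 0.52), C5-C8 is 1.77 Å long (0.50).

Where does the transition state lie? On its position, the blind forecast that the transition state would be late does not hold: judged by how far the bond changes have come, the transition state is central.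

How high is the climb? The calculation gives a 61.6 kcal/mol barrier in electronic energy above the minimum at the reactant end of the path at B3LYP-D3(BJ)/def2-SVP in the gas phase. Beside it the calculation gives a 57.4 kcal/mol barrier in electronic energy above the minimum at the reactant end of the path at ωB97M-V/def2-TZVP//B3LYP-D3(BJ)/def2-SVP in the gas phase. On the height, the blind forecast of 58.0 kcal/mol for the barrier in electronic energy above the minimum at the reactant end of the path at B3LYP-D3(BJ)/def2-SVP in the gas phase came out 3.6 kcal/mol too low.

Is there any pause on the way across? On the shape of the path, the blind forecast that the path would run in one stage holds: the path runs in one stage.

What does the sequence of the two bonds look like? On that question, the forecast that C5-C8 would change before N7-C8 along the path stays open: the calculation does not settle it.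

What remains to look at is the product end, where C8 is held through N7 and C5 has become the free terminus. According to the calculation, 99% into the stretch of the path in which the bonds change, the electronic energy at B3LYP-D3(BJ)/def2-SVP in the gas phase stands at 36.9 kcal/mol above the minimum at the reactant end of the path; N7-C8 is 1.45 Å long (bond order 0.93), C5-C8 is 2.28 Å long (0.05).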